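I start with the drawing: `Clc1ccc([C:5](/[CH:3]=[CH:8]\[CH:6]=[CH2:7])=[CH:2]/[CH:9]=[CH2:1])cc1>>Clc1ccc([C:5]2=[CH:3]/[CH:8]=[CH:6]\[CH2:7][CH2:1]/[CH:9]=[CH:2]\2)cc1`. One substituent stands out: a para-chlorophenyl group on C5. I walk the chain: C1, C9, C2, C5, C3, C8, C6, C7. C1 and C7 are its two ends, both methylene ends. Their neighbours C9 and C6 bear one hydrogen each. C5 lies three bonds from C1 and four bonds from C7. The aryl group therefore stands on neither reacting atom, nor next to one.

In the product C7 is joined to C1, so a ring closes. The new ring has eight atoms. C7-C1 forms. C7-C6 drops to a single bond. C9-C1 drops to a single bond. C2-C5 and C3-C8 also drop to single bonds. C6-C8 rises to a double bond. C3-C5 rises to a double bond. C2-C9 rises to a double bond.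

As drawn, from left to right, this step is an 8 pi electrocyclic ring closure of an octatetraene. The overall barrier would be counted from the lowest conformer of the tetraene; the reactant end of the computed path is a coiled form of the chain that lies above that conformer, so a height counted from that end is smaller and is not the overall barrier of the reaction.

Three things are open. What is the distance between C7 and C1 at the saddle point? Where does that point lie between the two ends of the path? Do the two methylene ends trade electrons on the way?

I take the distance now. The optimised saddle point has C7-C1 at 2.35 Å at the transition state. Beside it I set C7-C1 at 1.53 Å at the product end of the path.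

Next I need a scale for the bonds: the charges are IAO charges and the bond orders are of Wiberg's kind, in the IAO basis, at B3LYP-D3(BJ)/def2-SVP. How far has C7-C1 come? C7-C1 stands at 28% of its change in bond order at the transition state. I read C7-C1 with a bond order of 0.30. And the old chain? Here I find C7-C6 with a bond order of 1.55 and C6-C8 with a bond order of 1.33. The transition state is early.

Now the electrons. At one end I note C7 with a charge of -0.26 e at the reactant end of the path and C7 with a charge of -0.24 e at the transition state. At the other end I note C1 with a charge of -0.27 e at the reactant end of the path and C1 with a charge of -0.24 e at the transition state.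

My last question is the height. Unless something else is named, barriers are counted from the minimum at the reactant end of the path and given in electronic energy, in the gas phase, at ωB97M-V/def2-TZVP//B3LYP-D3(BJ)/def2-SVP. The calculation gives a barrier of 8.1 kcal/mol above the minimum at the reactant end of the path, in electronic energy at ωB97M-V/def2-TZVP//B3LYP-D3(BJ)/def2-SVP in the gas phase. The step ends with a reaction energy of -25.0 kcal/mol between the minima at the two ends of the path, in electronic energy at ωB97M-V/def2-TZVP//B3LYP-D3(BJ)/def2-SVP in the gas phase.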